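A: Begin with what the forecaster could see. It had the two drawn structures, the list of bonds that change, the method and the medium. It had no energy, no length and no bond order from the calculation.

B: And the structures themselves?

A: The reactant is `[H]/N=[CH:2]/[CH:9](C)[NH:5]/[N:6]=[CH:8]\C` and the product is `[H]/N=[CH:2]/[C@H:8](C)/[N:6]=[NH+:5]\[CH-:9]C`. C2 is the carbon of the imine group. It sits on C9 at the start and on C8 at the end. Between these two carbons lie N5 and N6. C2-C8 forms and C9-C2 breaks. N5 keeps its hydrogen throughout. In the product as drawn, N5 carries a positive formal charge and C9 a negative one.

B: How did the forecaster get from there to a barrier?

A: The forecaster reasoned that a carbon group migrating along such a chain would have to pass through a cramped arrangement with two long partial bonds. It thought that the product would lie high above the reactant, on the mistaken premise that the electrons left at C9 could not flow onward while N5 keeps its hydrogen; in this azomethine imine they are in fact delocalised through N5 onto N6. The forecaster judged that neither the imine group nor the methyl groups would ease the cost. From this it expected a very high barrier.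

B: And the look of the saddle point?

A: The forecaster argued that a high-lying product should pull the transition state toward the product side, so it expected a late one. Both partial bonds should be long in its view, and it expected the breaking bond to be the longer of the two.

B: Then the geometry. Where does C2 stand at the saddle point?

A: In the reactant the optimised structure has C9-C2 measuring 1.52 Å at the reactant end of the path. At the saddle point the same bond appears as C9-C2 measuring 2.20 Å at the transition state. On this distance, the forecast of 2.30 Å for C9-C2 is 0.10 Å longer than the calculated value and counts as a hit.

B: And the new bond?

A: The optimised saddle point has C2-C8 measuring 1.94 Å, on the way to C2-C8 measuring 1.52 Å at the product end of the path. The blind forecast of 2.10 Å for C2-C8 at the transition state is 0.16 Å longer than the calculated value.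

B: Is this one saddle point the whole path, and what moves in it?

A: Yes: the path runs in one stage. The saddle point has a single imaginary frequency of 693i cm-1. Within that mode, C2-C8 makes up 57% of the stretching of the two forming and breaking bonds in the imaginary mode, and C9-C2 makes up 43% of the stretching of the two forming and breaking bonds in the imaginary mode.

B: Lengths are one measure. What do the bond orders say?

A: A word on definitions: the charges are IAO charges and the bond orders are of Wiberg's kind, in the IAO basis, at B3LYP-D3(BJ)/def2-SVP. The calculation finds a bond order of 0.55 for C2-C8 at the transition state and a bond order of 0.38 for C9-C2. The two flanking bonds to nitrogen show a bond order of 1.34 for C9-N5 and a bond order of 1.38 for C8-N6.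

B: How far is that along each bond's own change?

A: For the new bond, C2-C8 has made 56% of its change in bond order. For the old one, C9-C2 has made 62% of its change in bond order. As a summary figure, on average the two forming and breaking bonds stand at 59% of their change in bond order. As to the position of the saddle point, the blind forecast that the transition state would be late does not hold: the saddle point is central.

B: Does C2 pick up charge while it is between the two carbons?

A: The migrating carbon has a charge of 0.05 e on C2 at the reactant end of the path and a charge of -0.07 e on C2 at the transition state.

B: Now the energies. What is the convention?

A: For everything that comes next, unless something else is named, an energy here is an electronic energy at ωB97M-V/def2-TZVP on geometries from B3LYP-D3(BJ)/def2-SVP in the gas phase, and a barrier is counted from the minimum at the reactant end of the path. The product end gives a 20.6 kcal/mol reaction energy in electronic energy between the minima at the two ends of the path at ωB97M-V/def2-TZVP//B3LYP-D3(BJ)/def2-SVP in the gas phase.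

B: And the height of the saddle point? Do the methods differ?

A: The geometry method itself yields a barrier in electronic energy above the minimum at the reactant end of the path at B3LYP-D3(BJ)/def2-SVP in the gas phase that comes to 82.6 kcal/mol. A second functional on the same structures yields a barrier in electronic energy above the minimum at the reactant end of the path at M06-2X/def2-TZVP//B3LYP-D3(BJ)/def2-SVP in the gas phase that comes to 86.5 kcal/mol. The reference method arrives at a barrier in electronic energy above the minimum at the reactant end of the path at ωB97M-V/def2-TZVP//B3LYP-D3(BJ)/def2-SVP in the gas phase that comes to 86.3 kcal/mol.

B: How does that stand against the figure put forward from the structures alone?

A: For the height, the blind forecast of 62.0 kcal/mol for the barrier in electronic energy above the minimum at the reactant end of the path at ωB97M-V/def2-TZVP//B3LYP-D3(BJ)/def2-SVP in the gas phase lies 24.3 kcal/mol under the calculated value.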